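`C[NH:9][CH2:5][N:8](C)[CH:7]=O`

Which bonds have to be made and broken among C5, C7, N8 and N9 in this step, `C[NH:9][CH2:5][N:8](C)[CH:7]=O>>C[N:8]=[CH2:5].C[NH:9][CH:7]=O`? This step is classed by the bonds that change in it: a carbon-nitrogen bond forms, two carbon-nitrogen bonds break and a carbon-nitrogen single bond becomes a double bond; the other members are steps that start from one molecule, taken from a public data set and computed anew, that share this pattern. The sorting looks at the changing bonds and at which of them share an atom, at nothing beyond in the molecule; the members hold up to 10 non-hydrogen atoms.

Take the reactant atom by atom with me. You start from one open-chain molecule, `C[NH:9][CH2:5][N:8](C)[CH:7]=O`. What is C5? It is a methylene carbon with two hydrogens, and it links two nitrogens. N9 bears a methyl group and one hydrogen: you are looking at a secondary amine nitrogen. N8 bears a methyl group as well, and its third bond runs to C7. And C7? That is a formyl carbon, with one hydrogen and a double bond to oxygen, and with N8 it makes up an amide unit.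

Which bonds are lost? N8-C7 breaks, and that takes the formyl carbon off its nitrogen. C5-N9 breaks too, and that cuts the chain between the methylene carbon and the amine nitrogen. What is new in the products? N9-C7 forms, and N9 now bears the formyl carbon in the formamide `C[NH:9][CH:7]=O`. C5-N8 rises to a double bond, and C5 is now the methylene end of the imine `[CH2:5]=[N:8]C`. Where do the four reacting atoms stand at the saddle point? C5, N8, C7 and N9 form a ring of four atoms there.

B3LYP-D3(BJ)/def2-SVP for energies, geometries and harmonic frequencies alike, an ideal gas at 298.15 K and 1 atm; in this class one molecule passes through the saddle point, and barriers count from the minimum at the reactant end of the path. From electronic to Gibbs free energy a barrier adds three changes: zero-point energy, thermal enthalpy, and entropy times minus the temperature. This step has an electronic barrier of 61.0 kcal/mol; in free energy it stands at 60.2 kcal/mol: a correction of -0.8 kcal/mol. 156 steps of the class are counted: their median correction is -1.9 kcal/mol, and four of five run from -3.6 kcal/mol to -0.6 kcal/mol; this step's correction lies inside that range. Taking 1.9 kcal/mol off the electronic barrier of each of these steps gave the one in free energy to within 1.7 kcal/mol in at least four cases in five: the margin to keep. Here: 59.1 kcal/mol with the median correction, 60.2 kcal/mol by the calculation: 1.1 kcal/mol apart, inside the margin.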